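`O=[CH:1][C:3]1([CH3:6])CC1`

C3 is a carbon of a three-membered ring, and beyond its two ring neighbours it bears two groups: a formyl group, whose carbon is C1, and a methyl group, whose carbon is C6 and which holds H6 among its three hydrogens. The step as drawn is `O=[CH:1][C:3]1([CH3:6])CC1>>C1C[C:3]1=[CH2:6].O=[CH2:1]`. Sorted by what happens to the bonds, this step stands with steps that start from one molecule, from two public data sets, recomputed alike, in which likewise a carbon-hydrogen bond forms, a carbon-carbon bond breaks, a carbon-hydrogen bond breaks and a carbon-carbon single bond becomes a double bond. Of a structure only the changing bonds, and which of them have an atom in common, decide on membership; 10 non-hydrogen atoms is the largest member's size.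

Which atoms stand next to the hydrogen that moves? C6 bears H6 and is joined to C3; C1 is joined to C3 as well, so C3 links the two carbons between which H6 passes. C1 carries a double-bonded oxygen and one hydrogen of its own. C3 holds no hydrogen.

Which bonds change? C6-H6 breaks and C1-H6 forms, which hands H6 from C6 to C1. C3-C1 breaks, and C6-C3 rises to a double bond. At the saddle point, C1, C3, C6 and H6 form a ring of four atoms.

What is new in the products? One molecule splits into two: methylenecyclopropane, with a methylene end at C6 double-bonded to the ring, and formaldehyde, in which C1 bears the former H6 beside its own hydrogen.

Barriers from the minimum at the reactant end of the path, in electronic energy, in the gas phase, on geometries optimised at B3LYP-D3(BJ)/def2-SVP.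

This step's barrier is 92.3 kcal/mol at M06-2X/def2-TZVP and 92.8 kcal/mol at ωB97M-V/def2-TZVP: it moves by +0.5 kcal/mol. For that change the class's median is +0.2 kcal/mol over 309 steps computed alike; eight of ten lie between -1.6 kcal/mol and +1.3 kcal/mol; this step lies inside that span. The class's median move is small, +0.2 kcal/mol, so it is the allowance that counts; for a next step of this class computed alike, add the class's median to its barrier at M06-2X/def2-TZVP and allow 1.8 kcal/mol either way for the barrier at ωB97M-V/def2-TZVP: it held in eight of ten or more of these steps. Taken as it is, this step's barrier at M06-2X/def2-TZVP misses the one at ωB97M-V/def2-TZVP by 0.5 kcal/mol; the class's median added gives a sum of 92.5 kcal/mol, 0.3 kcal/mol away: within the allowance. The 309 steps counted include this step.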